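`C[C:5](C)=[O+:3][O-:1].Fc1c(F)c(F)c(C[NH2:4])c(F)c1F`

Three bonds change in this step, C5-N4 and O1-H4 to be made and N4-H4 to be broken, and they are read off the labelled reaction `C[C:5](C)=[O+:3][O-:1].Fc1c(F)c(F)c(C[NH2:4])c(F)c1F>>C[C:5](C)([O:3][OH:1])[NH:4]Cc1c(F)c(F)c(F)c(F)c1F`. The step drawn here, read from left to right, is an addition of an N-H bond across a carbonyl oxide. The left side holds two separate molecules. One of them, `C[C:5](C)=[O+:3][O-:1]`, is the carbonyl oxide of acetone, a chain of C5, O3 and O1 in which C5 carries two methyl groups and a double bond to O3. As drawn, O3 bears a formal positive charge and the terminal O1 a formal negative charge. The other molecule, `Fc1c(F)c(F)c(C[NH2:4])c(F)c1F`, is a primary amine: N4 carries H4, a second hydrogen and a methylene group, and that methylene stands on a benzene ring whose other five positions bear fluorine atoms. The right side holds one molecule, `C[C:5](C)([O:3][OH:1])[NH:4]Cc1c(F)c(F)c(F)c(F)c1F`. The new bond C5-N4 joins the amine nitrogen to the carbon of the carbonyl oxide. N4-H4 breaks, and O1-H4 forms, placing H4 on the terminal oxygen as the hydrogen of a hydroperoxide group. C5-O3 drops to a single bond. Neither oxygen bears a formal charge in the product as drawn. N4 is now the nitrogen of a secondary amine, with one hydrogen, and C5 bears both the amine nitrogen and the hydroperoxide group through O3. The class is one in which two molecules become one; each reaction energy is the difference between the separate, relaxed molecules of the two sides: what the product side has, less what the reactant side has; geometries, harmonic frequencies and energies are all computed at B3LYP-D3(BJ)/def2-SVP in the gas phase; free energies are for ideal gases at 298.15 K, each species at 1 atm; the entropy term of a correction is minus that temperature times the change of entropy, so a loss of entropy gives it a plus sign. The correction of this step is +17.6 kcal/mol: its reaction energy is -44.1 kcal/mol in electronic energy and -26.5 kcal/mol in free energy. By itself the entropy term is +14.9 kcal/mol: of two molecules' translation and rotation only one molecule's is left in the product; the remaining +2.7 kcal/mol of the correction comes from zero-point energy and thermal enthalpy. Taking every class together, over 30,148 computed steps in which two molecules become one, none larger than 28 non-hydrogen atoms, the middle one of the corrections is +18.1 kcal/mol; four in five stay between +16.0 kcal/mol and +19.8 kcal/mol; so the rule by the count of molecules reads, for a step of no known class: its electronic reaction energy plus 18.1 kcal/mol, with 2.1 kcal/mol as the margin. The margin is too narrow for some kinds of joining, though, whose correction is only about 15 kcal/mol. In this one class 41 steps are counted: median correction +15.8 kcal/mol, four fifths of them between +13.9 kcal/mol and +17.2 kcal/mol; the step told here stands over that range. On a further step of the class the estimate of the reaction energy in free energy is its electronic reaction energy plus 15.8 kcal/mol, with a margin of 1.9 kcal/mol, and at least four in five of the counted corrections lie that near the median; both margins are on the correction between the two kinds of energy, neither on the level's own error. For this step the count of molecules alone leads to -26.0 kcal/mol, the calculation to -26.5 kcal/mol: a gap of 0.5 kcal/mol, inside the count's margin of 2.1 kcal/mol. By the class's rule the estimate is -44.1 kcal/mol plus 15.8 kcal/mol, or -28.3 kcal/mol: a gap of 1.8 kcal/mol to the computed -26.5 kcal/mol, inside that rule's margin of 1.9 kcal/mol; here the rule by the count of molecules comes nearer; a step beyond the end of the class's range that lies nearer the median can still lie inside the class's margin, which is that range's longer side.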